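The forecaster could see the structures of the reaction and the bonds that change, but no calculated number. The reaction as drawn is `[c:7]1(ccc[c:9](/C=C/C(=O)c2ccc(cc2)C)[cH:6]1)Nc1ccnc2cc(Cl)ccc12.[CH3:8]>>c1cc(ccc1C(/C=C/[C:9]1=CC=C[C:7]([C@@H:6]1[CH3:8])Nc1ccnc2cc(ccc12)Cl)=O)C`. One ring of the substrate bears an amino nitrogen on C7 and a side chain with a carbonyl group on C9. C6 is the ring carbon between C7 and C9, and it carries one hydrogen. The methyl carbon C8 bonds to C6, so C6-C8 forms. In the product as drawn, C6 carries both that hydrogen and C8, C7-C6 and C9-C6 each drop to a single bond, and the unpaired electron is drawn on C7. The step is an attack of a small carbon radical on a ring carbon of a six-membered aromatic ring.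

The forecaster judged this site unusually favourable. It reasoned that the unpaired electron in the adduct should be shared over the positions ortho and para to C6, including C7 and C9. It expected the nitrogen lone pair of the amino group to stabilize that spin. It also expected the conjugated chain on C9 to spread the spin toward the carbonyl group. The forecaster concluded that part of this stabilization should be felt at the saddle point. It reasoned that the barrier should therefore lie below that of an unadorned benzene ring. In the forecaster's view, attraction between the large substrate and the incoming radical should lower the energy further. The forecaster pictured an early transition state. It expected the methyl group to be only beginning to pyramidalize there. It expected the forming bond C6-C8 to be long at that point.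

The scale is gas-phase electronic energy, from the separate molecules. Both energies and geometries were produced by OrbMol v2, a neural network potential.

The addition of the methyl radical to C6 faces a 3.9 kcal/mol barrier. The blind forecast of 5.0 kcal/mol for the barrier ended up 1.1 kcal/mol too high. The two sides of the step differ by a -25.1 kcal/mol reaction energy between the separated, relaxed molecules of both sides. The barrier is that of a single initial conformer.

Now the geometry. The ring of the substrate has C7-C6 of length 1.39 Å at the start of the path and C9-C6 measuring 1.39 Å in the path's first minimum. The transition state shows a C7-C6 length of 1.41 Å at the saddle and C9-C6 measuring 1.41 Å at the saddle point. The product has C7-C6 measuring 1.50 Å at the product end and C9-C6 measuring 1.50 Å in the path's last minimum. The new bond in the product appears with a C6-C8 length of 1.55 Å at the product end. The saddle point of the addition has C6-C8 of length 2.28 Å at the saddle point. The guess of 2.32 Å for C6-C8 turned out 0.04 Å too long. The potential approximates ωB97M-V/def2-TZVPD. The energy of the separated reactants was raised by four tenths of a kcal/mol, a shift fitted to DFT on related steps.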